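`Clc1ccccc1[S@:1](=[O:5])[S:9][CH2:8]c1ccccc1`

How far does the barrier of this hydrogen transfer from C8 to O5 move when the aryl group on S1 changes from pentafluorophenyl to 2-chlorophenyl?

Structures before anything else. The 2-chlorophenyl member as drawn: `Clc1ccccc1[S@:1](=[O:5])[S:9][CH2:8]c1ccccc1>>Clc1ccccc1[S:1][OH:5].c1ccc([CH:8]=[S:9])cc1`. The pentafluorophenyl member starts from `Fc1c(F)c(F)c([S@:1](=[O:5])[S:9][CH2:8]c2ccccc2)c(F)c1F` and is otherwise the same reaction. S1 carries the aryl group, O5 and S9; S9 is joined to C8, which bears H8 and a phenyl ring. As drawn, H8-O5 forms, H8-C8 breaks and S9-S1 breaks, all in the same step. H8, O5, S1, S9 and C8 are the reacting atoms, a ring of five atoms at the transition state.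

Now the change. The 2-chlorophenyl ring carries one chlorine on the carbon next to the one bonded to S1; the pentafluorophenyl ring has fluorine on all five other ring carbons. Either way, the varied group sits directly on S1, an atom that loses a bond, and no bond inside the group changes.

Open questions for later me: does the barrier move, and which way? What does S9-S1, the bond at the changed atom, do at the saddle point? Where does H8 stand between its two partners? Where does the step end?

Energies need a convention: what follows is electronic energy at ωB97M-V/def2-TZVP on geometries from B3LYP-D3(BJ)/def2-SVP in the gas phase, with each barrier counted from the reactant at its lowest located minimum, wherever nothing else is named. In the calculation, from the pentafluorophenyl member to the 2-chlorophenyl member the barrier in electronic energy above the reactant at its lowest located minimum at ωB97M-V/def2-TZVP//B3LYP-D3(BJ)/def2-SVP in the gas phase goes down by 3.6 kcal/mol, from 28.3 kcal/mol to 24.7 kcal/mol.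

On to the two transition states. Here, by bond order is meant the Wiberg bond order in the IAO basis, by charge the IAO charge, at B3LYP-D3(BJ)/def2-SVP. Begin with S9-S1, the bond on the atom that carries the aryl group. Beside the forming bond, H8-O5 and S9-S1 are about equally far along at the transition state of the pentafluorophenyl member. Then the hydrogen itself, moving from C8 to O5: at the transition state of the pentafluorophenyl member, H8-C8 and H8-O5 are about equally far along, and H8-C8 and H8-O5 are about equally far along at the transition state of the 2-chlorophenyl member. Along the path, the transition state is central in both members. Set side by side, the two members are about the same in the mean share of their change in bond order that the three forming and breaking bonds have made, the charge on H8, the charge on C8, the charge on S9, the charge on S1, the charge on O5 and the synchronicity, all at the transition state.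

Now the far end of the step. C8-S9 rises to a double bond and S1-O5 drops to a single bond. The 2-chlorophenyl member ends as `OSc1ccccc1Cl` plus `S=Cc1ccccc1`, the pentafluorophenyl member as `OSc1c(F)c(F)c(F)c(F)c1F` plus that same second molecule. For these two endpoints, the reaction energy in electronic energy between the separate, relaxed molecules of the two sides at ωB97M-V/def2-TZVP//B3LYP-D3(BJ)/def2-SVP in the gas phase for the pentafluorophenyl member, 15.5 kcal/mol, and that for the 2-chlorophenyl member, 15.4 kcal/mol, are about the same.

Finally, for the method behind the geometries, the barrier in electronic energy above the reactant at its lowest located minimum at B3LYP-D3(BJ)/def2-SVP in the gas phase for the 2-chlorophenyl member, 13.7 kcal/mol, is lower than that for the pentafluorophenyl member, 17.5 kcal/mol.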